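The diene `[CH2:8]=[CH:3]/[CH:7]=[CH:1]/[N+](=O)[O-]` carries a nitro group on C1, and its other end, C8, is an unsubstituted methylene carbon. In `O=C1[CH:6]=[CH:4]C(=O)N1C1CC1` the double bond C6-C4 sits inside a five-membered imide ring, each of its carbons next to a carbonyl group, and the nitrogen bears a cyclopropyl group.

Which bonds must change? C8-C6 forms and C1-C4 forms. C8-C3, C7-C1 and C6-C4 each drop to a single bond, while C3-C7 rises to a double bond. The product is `O=C1[C@@H]2[C@@H](CC=C[C@@H]2[N+](=O)[O-])C(=O)N1C1CC1`, and the reacting atoms form a ring of six at the endo transition state.

How high would one place the barrier from the structures alone? The forecaster reasoned that the two carbonyl groups make the imide double bond electron-poor, and that the nitro group does the same to the diene. It reasoned that such a pairing widens the frontier orbital gap, so the barrier should exceed that of a plain diene. The forecaster expected a clearly downhill step. It thought that the lost conjugation of the nitro group with the diene would take away some of the driving force.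

A convention comes before any energy: barriers are counted from the separated molecules; unless something else is named they are given in electronic energy, in the gas phase, at ωB97M-V/def2-TZVP//B3LYP-D3(BJ)/def2-SVP. The saddle point then stands at a barrier in electronic energy above the separated molecules at ωB97M-V/def2-TZVP//B3LYP-D3(BJ)/def2-SVP in the gas phase that comes to 13.0 kcal/mol. On the height of the climb, the blind forecast of 22.0 kcal/mol for the barrier in electronic energy above the separated molecules at ωB97M-V/def2-TZVP//B3LYP-D3(BJ)/def2-SVP in the gas phase came out 9.0 kcal/mol too high.

What does the whole step release? The calculation finds a reaction energy in electronic energy between the separate, relaxed molecules of the two sides at ωB97M-V/def2-TZVP//B3LYP-D3(BJ)/def2-SVP in the gas phase that comes to -49.9 kcal/mol. The blind forecast of -33.0 kcal/mol for the reaction energy in electronic energy between the separate, relaxed molecules of the two sides at ωB97M-V/def2-TZVP//B3LYP-D3(BJ)/def2-SVP in the gas phase came out 16.9 kcal/mol too high.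

What does the kind of energy do to the barrier? Zero-point energy is the vibrational energy that a molecule keeps even in its lowest state. Its inclusion leads to a barrier in electronic energy with zero-point energy above the separated molecules at ωB97M-V/def2-TZVP//B3LYP-D3(BJ)/def2-SVP in the gas phase that comes to 14.7 kcal/mol. The enthalpy version is a barrier in enthalpy above the separated molecules at ωB97M-V/def2-TZVP//B3LYP-D3(BJ)/def2-SVP in the gas phase that comes to 13.9 kcal/mol. The free energy version is a barrier in free energy (harmonic, 1 atm) above the separated molecules at ωB97M-V/def2-TZVP//B3LYP-D3(BJ)/def2-SVP in the gas phase that comes to 28.8 kcal/mol. With the low modes treated differently one obtains a barrier in free energy (low modes after Grimme, 1 atm) above the separated molecules at ωB97M-V/def2-TZVP//B3LYP-D3(BJ)/def2-SVP in the gas phase that comes to 29.5 kcal/mol, and the other standard state yields a barrier in free energy (low modes after Grimme, 1 M) above the separated molecules at ωB97M-V/def2-TZVP//B3LYP-D3(BJ)/def2-SVP in the gas phase that comes to 27.6 kcal/mol.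

From where else can the count start? The two partners form a complex, and from it the same saddle point has a barrier in electronic energy above the complex of the two partners at ωB97M-V/def2-TZVP//B3LYP-D3(BJ)/def2-SVP in the gas phase that comes to 16.5 kcal/mol.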